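`C1CC1[C:7]#[N+:3][O-:2].COC[C:5]#[CH:6]>>COC[c:5]1[o:2][n:3][c:7](C2CC2)[cH:6]1`

`C1CC1[C:7]#[N+:3][O-:2].COB(OC)[C:5]#[CH:6]>>COB(OC)[c:5]1[o:2][n:3][c:7](C2CC2)[cH:6]1`

The two reactions drawn here belong to one class: read from left to right, each is a 1,3-dipolar cycloaddition of a nitrile oxide to an alkyne.

Both reactions start from the same nitrile oxide: a cyclopropane ring is attached to C7, C7 is triple-bonded to N3, and N3 is joined to O2, with the positive charge on N3 and the negative charge on O2. Both also use a terminal alkyne, with C6 bearing the hydrogen and C5 bearing the substituent. The bond work is the same for the methoxymethyl member and the dimethoxyboryl member: C7-C6 forms and O2-C5 forms, in the same step. Nothing is drawn as breaking. C7-N3 and C6-C5, triple bonds in the reactants, stay on as ring bonds, and N3 and O2 stay joined. The one thing changed is the group on C5, an atom that takes on a new bond. In the methoxymethyl member that group is a methylene carrying a methoxy group, so carbon is attached to C5. In the dimethoxyboryl member it is a boron carrying two methoxy groups, so boron is attached to C5. The products are five-membered rings of O2, N3, C7, C6 and C5, with cyclopropyl on C7, hydrogen on C6 and the changed group on C5.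

Every barrier below is an electronic energy in the gas phase; one set of geometries, from B3LYP-D3(BJ)/def2-SVP, serves both levels; both members' barriers are counted from the separated molecules; gaps of 1.0 kcal/mol or less are left uncalled.

At B3LYP-D3(BJ)/def2-SVP, the methoxymethyl member has a barrier of 8.1 kcal/mol and the dimethoxyboryl member one of 5.4 kcal/mol: the two lie 2.7 kcal/mol apart, and the dimethoxyboryl member has the lower barrier.

At B3LYP-D3(BJ)/def2-TZVP the barrier is 10.6 kcal/mol for the methoxymethyl member and 8.7 kcal/mol for the dimethoxyboryl member; the dimethoxyboryl member's is the lower by 1.9 kcal/mol.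

The methoxymethyl member's barrier moves by +2.5 kcal/mol from B3LYP-D3(BJ)/def2-SVP to B3LYP-D3(BJ)/def2-TZVP, the dimethoxyboryl member's by +3.3 kcal/mol; with its sign, as the dimethoxyboryl member's barrier less the methoxymethyl member's, the gap reads -2.7 kcal/mol and then -1.9 kcal/mol: a move of 0.8 kcal/mol.

For the 101 pairs counted in this class, which 82 reactions make up, the median size of a barrier's move is 2.5 kcal/mol, that of a gap's move 0.3 kcal/mol; 0.8 kcal/mol or less is the move of eight gaps in ten; the order that is called at B3LYP-D3(BJ)/def2-SVP, in 51 pairs, stands at B3LYP-D3(BJ)/def2-TZVP in 43, is turned round in none and is too close to call in 8; this pair is one of those counted.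

When a further pair of the class is taken up, take the gap at B3LYP-D3(BJ)/def2-SVP as the estimate of the gap at B3LYP-D3(BJ)/def2-TZVP, usually to within 0.8 kcal/mol; a single barrier is another matter: its median move, 2.5 kcal/mol, is at least twice the gap's, 0.3 kcal/mol; these numbers are on the change of level alone, not on how true either level is.

The gap of this pair moves by 0.8 kcal/mol, which lies within the 0.8 kcal/mol that covers eight cases of ten; the pair's order holds: the dimethoxyboryl member has the lower barrier at B3LYP-D3(BJ)/def2-SVP and at B3LYP-D3(BJ)/def2-TZVP.

How often such an estimate holds was counted on some computed cases of the class; for further cases it may hold less often.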